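Where along the path does the barrier come when this nitrile ylide meets this alkyne, and how high is it?

Good question, and the place to begin is the drawing, so let us read it slowly before any energy comes in. The reaction as drawn is `Fc1ccc([C:2]#[N+:3][CH2-:1])cc1.CCOC[C:4]#[CH:5]>>CCOC[C:4]1=[CH:5][CH2:1][N:3]=[C:2]1c1ccc(F)cc1`. The step drawn here, read from left to right, is a 1,3-dipolar cycloaddition of a nitrile ylide to an alkyne.

Take the left-hand partner first. C2 carries the fluorophenyl ring, with the fluorine at the para position of that ring, and C2 is joined to N3. N3 bears a formal positive charge and is joined in turn to C1, a methylene end with a formal negative charge. So the atoms C2, N3 and C1 form a chain with the aryl group at one end of it and two hydrogens at the other. Now the alkyne. C4 carries the ethoxymethyl group, and C5 carries a single hydrogen. C4-C5 is drawn as a triple bond on the left and as a double bond on the right, and so is C2-N3 of the other partner.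

Look at the right-hand side next: C2-C4 forms, and C1-C5 forms. C2 with its fluorophenyl ring thus becomes bonded to the carbon with the ethoxymethyl group, and C1 to the carbon with the hydrogen. The molecule on the right has a five-membered ring with one nitrogen in it, and neither formal charge is left.

Before we turn to your two points, we need two conventions. Unless something else is named, an energy here is an electronic energy at B3LYP-D3(BJ)/def2-SVP in the gas phase and a barrier is counted from the complex of the two partners. Also, by bond order is meant the Wiberg bond order in the IAO basis.

So, to your first point: where does the transition state lie? The transition state comes at 28% of the stretch of the path in which the bonds change. Keep your eye on C2-C4 and C1-C5 at that spot. 28% into the stretch of the path in which the bonds change, the electronic energy at B3LYP-D3(BJ)/def2-SVP in the gas phase stands at 7.6 kcal/mol above the complex of the two partners; C2-C4 is 2.51 Å long (bond order 0.19), C1-C5 is 2.43 Å long (0.22).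

Now your second point: how high is that climb? The calculation gives a 7.6 kcal/mol barrier at B3LYP-D3(BJ)/def2-SVP in the gas phase, in electronic energy, above the complex of the two partners. Right beside it stands a 9.5 kcal/mol barrier at ωB97M-V/def2-TZVP//B3LYP-D3(BJ)/def2-SVP in the gas phase, in electronic energy, above the complex of the two partners.

How far have the two new bonds come at that spot? The two forming bonds have made 20% of their change in bond order at the transition state, on average: by that measure (under 40% early, over 60% late) it is early; where it lies on the way, in per cent of the stretch, is another measure. As for the course of the path, the path runs in one stage.

Now go on along the path and stay with C2-C4 and C1-C5. 98% into the stretch of the path in which the bonds change, the electronic energy at B3LYP-D3(BJ)/def2-SVP in the gas phase stands at 69.9 kcal/mol below the complex of the two partners; C2-C4 is 1.70 Å long (bond order 0.96), C1-C5 is 1.52 Å long (1.01). And note: the path goes on beyond the point at 98% of that stretch: the energy there is still 18.5 kcal/mol above the minimum at the product end of the path. For the reaction as a whole, the calculation gives a -88.4 kcal/mol reaction energy at B3LYP-D3(BJ)/def2-SVP in the gas phase, in electronic energy, between the minima at the two ends of the path.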